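The alkyne `[CH:6]#[C:7]C(C)(C)Cl` ends in C6, a terminal carbon bearing one hydrogen. Its inner carbon, C7, is bonded to a tertiary carbon that carries two methyl groups and a chlorine atom. The borane `[BH:1]1OCCO1` holds its boron, B1, in a five-membered ring, where B1 is bonded to two oxygens, and these are linked by two methylene carbons. The third bond at B1 goes to the hydrogen H1. The reaction as drawn is `CC(C)(Cl)[C:7]#[CH:6].C1CO[BH:1]O1>>CC(C)(Cl)[C:7](=[CH2:6])[B:1]1OCCO1`. The step drawn here, read from left to right, is a hydroboration of an alkyne by a free monomeric borane, boron and hydrogen adding to one side over four centres. Boron goes to the substituted carbon and hydrogen to the terminal one: C7-B1 forms, C6-H1 forms and B1-H1 breaks. C7-C6, drawn triple in the alkyne, is drawn double in the product `[CH2:6]=[C:7]([B:1]1OCCO1)C(C)(C)Cl`. There, C6 is a methylene end bearing the former H1, C7 bears B1 beside the chlorinated carbon, and B1 bears carbon in place of hydrogen. Electronic energies in the gas phase, barriers from the separated molecules; both levels on geometries from B3LYP-D3(BJ)/def2-SVP. The barrier of this step: 36.6 kcal/mol at B3LYP/def2-SVP; 29.3 kcal/mol at B3LYP-D3(BJ)/def2-SVP; the move, -7.3 kcal/mol. The moves of 126 steps computed alike in its class have the median -6.3 kcal/mol; the middle eight tenths reach from -8.4 kcal/mol to -5.3 kcal/mol: this step lies inside that span. What carries over to a next step computed alike is the barrier at B3LYP/def2-SVP plus the class's median, with an allowance of 2.1 kcal/mol, as an estimate of the barrier at B3LYP-D3(BJ)/def2-SVP: in eight of ten cases or more a counted step stayed within the allowance. With no median added, this step's two barriers, 36.6 kcal/mol and 29.3 kcal/mol, are 7.3 kcal/mol apart; once the median is added the distance is 1.0 kcal/mol (the sum: 30.3 kcal/mol): within the allowance. None of the 126 steps counted is this step.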